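Bonds to make and break in `[H]/N=C/[CH:7]=[CH2:9].C=[CH:6][CH3:8]>>C=[C:6]=[CH2:8].[H]/N=C/[CH2:7][CH3:9]`: H6-C7 and H8-C9 are the ones to make, C6-H6 and C8-H8 the ones to break. In this step, as in every member of its class, two carbon-hydrogen bonds form, two carbon-hydrogen bonds break, a carbon-carbon single bond becomes a double bond and a carbon-carbon double bond becomes a single bond; the members are steps that start from two molecules, all from a public data set and recomputed here. In the steps of one class the same bonds change and the same ones share an atom; the members have at most 10 non-hydrogen atoms.

One molecule, `[H]/N=C/[CH:7]=[CH2:9]`, is a vinyl imine: the imine carbon carries a nitrogen with one hydrogen on it and is bonded to C7, which bears one hydrogen and is doubly bonded to the terminal C9, a methylene end. The other, `C=[CH:6][CH3:8]`, is propene: C6 bears H6, has a double bond to an unlabelled methylene end and a single bond to C8, the methyl carbon, and H8 is one of the three hydrogens on C8. The two hydrogens sit on neighbouring carbons of propene and their new partners are the two carbons of the vinyl double bond. H6 changes partner from C6 to C7, H8 from C8 to C9. C8-C6 rises to a double bond and C7-C9 drops to a single bond. At the saddle point the reacting atoms C7, H6, C6, C8, H8 and C9 form a ring of six atoms. New in the products: `C=[C:6]=[CH2:8]`, allene, where C6 bears no hydrogen and has two double bonds, and `[H]/N=C/[CH2:7][CH3:9]`, the saturated imine, where C7 is a methylene carbon holding the former H6 and C9 a methyl carbon holding H8.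

In this class two molecules meet at the saddle point; its barriers here are measured from the separated molecules, at B3LYP-D3(BJ)/def2-SVP, gas phase, on that level's own geometries and harmonic frequencies. No vibration is ever at rest; what all of them keep at absolute zero is the zero-point energy, and its change enters the barrier. For this step the calculation gives 50.3 kcal/mol in electronic energy and 46.9 kcal/mol with zero-point energy: its correction is -3.4 kcal/mol. -3.3 kcal/mol is the median correction over 74 of the class's steps, and -4.0 kcal/mol to -2.7 kcal/mol holds four in five of them; the step told here lies inside that range. With only the electronic barrier of a further step in hand: take off 3.3 kcal/mol, keep 0.7 kcal/mol as margin; at least four of five counted steps lay inside. Applied here the rule yields 47.0 kcal/mol, the calculation 46.9 kcal/mol; that leaves 0.1 kcal/mol, which is inside the margin. This step's electronic barrier is better taken from ωB97M-V/def2-TZVP, which on the same geometries gives 59.7 kcal/mol.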